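`NC(=O)[C:6]([CH2:9][O:5][CH:3]=[CH2:4])=[CH2:2]>>NC(=O)[C:6](=[CH2:9])[CH2:2][CH2:4][CH:3]=[O:5]`

`OC[C:6]([CH2:9][O:5][CH:3]=[CH2:4])=[CH2:2]>>OC[C:6](=[CH2:9])[CH2:2][CH2:4][CH:3]=[O:5]`

Taken from left to right as drawn, each of the two reactions is a Claisen-type [3,3]-sigmatropic rearrangement of an allyl vinyl or allyl aryl ether, sulfide or amine.

In both the carbamoyl member and the hydroxymethyl member, the left-hand side is an ether. O5 is bonded to C3 of a vinyl group, whose C4 is a methylene end, and to the methylene carbon C9. C9 is bonded to C6, which carries a double bond to the methylene end C2. The right-hand side is an open-chain aldehyde, with C3 as its carbonyl carbon and O5 as its oxygen, joined through C4 and C2 to C6, and C9 is now the methylene end on C6. The new bond is C4-C2, and O5-C9 is lost. C3-O5 and C9-C6 each rise to a double bond, while C4-C3 and C6-C2 each drop to a single bond. The one group that is changed sits directly on C6, an atom whose bonds change, on both sides: a carbamoyl group in the carbamoyl member, a hydroxymethyl group in the hydroxymethyl member.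

Which member has the lower, that is the more negative, reaction energy is said only for differences above 1.0 kcal/mol; the four numbers rest on the structures optimised at B3LYP-D3(BJ)/def2-SVP; the reaction energies compared are electronic ones, for the gas phase; for both members the reaction energy is taken between the reactant and the product, each at its lowest located minimum, right-hand side less left-hand side. The reaction energies at B3LYP/def2-SVP are -17.6 kcal/mol (the carbamoyl member) and -18.5 kcal/mol (the hydroxymethyl member), 0.9 kcal/mol from each other: no lower member is named. At B3LYP-D3(BJ)/def2-SVP the reaction energy of the carbamoyl member is -17.8 kcal/mol and that of the hydroxymethyl member -20.1 kcal/mol; the hydroxymethyl member's reaction energy is the lower of the two, by 2.3 kcal/mol. The hydroxymethyl member's reaction energy less the carbamoyl member's equals the energy of an exchange on paper, in which the hydroxymethyl member's reaction runs forwards and the carbamoyl member's backwards. As the level changes, the carbamoyl member's reaction energy shifts by -0.2 kcal/mol, the hydroxymethyl member's by -1.6 kcal/mol; with its sign, the difference is -0.9 kcal/mol before and -2.3 kcal/mol after the change, 1.4 kcal/mol apart. From 1,517 reactions of this class 1,479 pairs were formed and counted: the median shift of a reaction energy is 1.5 kcal/mol in size, the median change of a difference 0.7 kcal/mol; eight in ten differences change by 1.5 kcal/mol or less; for the 1,088 pairs that can be ranked at B3LYP/def2-SVP, the ranking at B3LYP-D3(BJ)/def2-SVP is the same in 931, reversed in 5 and too close to call in 152; the pairs counted for the class include this pair. On a further pair from this class, no correction is applied: the difference at B3LYP/def2-SVP is taken over at B3LYP-D3(BJ)/def2-SVP, and eight times out of ten that misses by 1.5 kcal/mol or less; of the 1,088 ranked pairs the ranking survives in 931; for a single reaction energy the median shift is 1.5 kcal/mol: at least twice a difference's 0.7 kcal/mol; the 1.5 kcal/mol reflects how the differences scatter, not how accurate either level is. Carried over unchanged, this pair's difference would be off by 1.4 kcal/mol, within the 1.5 kcal/mol allowed; the call is too close at B3LYP/def2-SVP; at B3LYP-D3(BJ)/def2-SVP the lower reaction energy belongs to the hydroxymethyl member.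

How often such an estimate holds was counted on some computed cases of the class; for further cases it may hold less often.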